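Notes on `C[CH2:4][CH3:7].NN(O)[N:2]=[O:6]>>C[CH:4]=[CH2:7].NN(O)[NH:2][OH:6]`. Read the structures before anything else. In propane, `C[CH2:4][CH3:7]`, C4 is the middle carbon: it carries a methyl group, H4 and the bond to C7. C7 is a terminal carbon, and H7 is one of its hydrogens. In the partner, `NN(O)[N:2]=[O:6]`, N2 and O6 are the nitroso group. N2 hangs on a nitrogen that bears an amino group and a hydroxyl group.

Bookkeeping between reactants and products: C4-H4 breaks and H4-N2 forms. C7-H7 breaks and H7-O6 forms. C4-C7 rises to a double bond, which gives propene. N2-O6 drops to a single bond. The six reacting atoms form a ring of six at the transition state.

What would one guess from the drawings alone? The forecaster reasoned that two strong bonds from carbon to hydrogen must be largely broken before the new bonds pay anything back, so it expected a costly step. It thought that the secondary C4 would give up its hydrogen somewhat more easily than the primary C7. For the transfer to N2, the forecaster pictured C4-H4 as only moderately stretched, and it pictured H4-N2 as still considerably longer than in the product. The forecaster concluded that the breaking of C4-H4 would be further along than the making of H4-N2.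

The saddle point and the energies are the RGD1 data set's: electronic energies at B3LYP-D3/TZVP in the gas phase, each side as the set optimised it, each molecule on its own. The set assigned the saddle point to this reaction with a trained classifier and reports no path followed from it at a DFT level. Bond orders (Wiberg, IAO basis) and IAO charges are ours, at B3LYP-D3(BJ)/def2-SVP on the set's geometries.

Geometry of the ring comes next. The optimised saddle point has 1.12 Å for H4-N2 and 1.45 Å for H7-O6 and 1.56 Å for C4-H4 and 1.22 Å for C7-H7 at the transition state. For the new bond to nitrogen: the forecast of 1.36 Å for H4-N2 was 0.24 Å too long. The forecast of 1.34 Å for C4-H4 was 0.22 Å too short.

How far has each hydrogen transfer come? On the H4 side, C4-H4 stands at 77% of its change in bond order, and H4-N2 stands at 77% of its change in bond order. As to which of this pair has changed further, the blind forecast that C4-H4 would be further along than H4-N2 at the transition state stays open: the calculation does not settle it. On the H7 side, C7-H7 stands at 36% of its change in bond order at the transition state, and H7-O6 stands at 33% of its change in bond order. Comparing the two breaking bonds: at the transition state, C4-H4 is further along than C7-H7. The two skeleton bonds appear as C4-C7 with a bond order of 1.30 at the transition state and N2-O6 with a bond order of 1.28. For the position overall, this is a central transition state.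

Now the energies. The calculation gives a barrier of 47.3 kcal/mol above the separate reactants. On that height, the blind forecast of 46.0 kcal/mol for the barrier was 1.3 kcal/mol too low, which counts as a hit. Setting the two sides against each other yields a reaction energy of 18.2 kcal/mol. For the way back there is a 29.1 kcal/mol reverse barrier above the separate products.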